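`COC[C:9]([CH:8]=[CH2:4])=[N+:1]=[N-:5]`

Start with what sits on the reacting atoms. As drawn, C9 carries three groups: a methoxymethyl group, the vinyl carbon C8 and the diazo nitrogen N1. The whole step reads `COC[C:9]([CH:8]=[CH2:4])=[N+:1]=[N-:5]>>COC[C:9]1=[CH:8][CH2:4][N:5]=[N:1]1`. As drawn, from left to right, this step is a 1,5-electrocyclisation of a vinyldiazo compound to a 3H-pyrazole.

What do you see on the left, in `COC[C:9]([CH:8]=[CH2:4])=[N+:1]=[N-:5]`? C9 bears no hydrogen. C8 bears one hydrogen and is double-bonded to C4, the methylene end of the vinyl group, which bears two. From C9 the chain runs on to N1 and then to N5, the terminal nitrogen. N1 carries the formal positive charge and N5 the formal negative one. The methoxymethyl group, with its ether oxygen, stands on C9 on both sides of the arrow, and none of its own bonds changes.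

Which atoms have to meet? Trace the chain of reacting atoms: C4, C8, C9, N1, N5. Its two ends are C4 and N5, and the new bond joins exactly these: C4-N5 forms. What becomes of the vinyl double bond? C4-C8 drops to a single bond, and C8-C9 rises to a double bond, while C9-N1 drops to a single bond.

Now look at the right-hand side, `COC[C:9]1=[CH:8][CH2:4][N:5]=[N:1]1`. What is new there is a ring of five atoms, with C4 now a methylene bonded to N5, a double bond between the two ring nitrogens, and no formal charges.

Geometries from B3LYP-D3(BJ)/def2-SVP; on them electronic energies in the gas phase, barriers from the reactant at its lowest located minimum. -0.4 kcal/mol: by so much this step's barrier moves from B3LYP-D3(BJ)/def2-SVP, 25.8 kcal/mol, to ωB97M-V/def2-TZVP, 25.4 kcal/mol. Its class, 54 steps computed alike, has a median of +0.5 kcal/mol for that change, with eight of ten from -0.5 kcal/mol to +1.0 kcal/mol: this step lies inside that span. The class's median move, +0.5 kcal/mol, is small: what counts on a next step of this class computed alike is the allowance: the barrier at B3LYP-D3(BJ)/def2-SVP with the median added came within 1.0 kcal/mol of the barrier at ωB97M-V/def2-TZVP in eight of ten or more of these steps. On this step itself 25.8 kcal/mol with the median added gives 26.3 kcal/mol, 0.9 kcal/mol from the 25.4 kcal/mol at ωB97M-V/def2-TZVP: within that allowance; with nothing added the two barriers lie 0.4 kcal/mol apart; this step is one of the 54 steps counted.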